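`C[Si](C)(C)O[C:6]1=[C:8](F)[C:3](=[O:7])[C:10](=[O:2])[O:1]1>>C[Si](C)(C)O[C:6]([C:8](F)=[C:3]=[O:7])=[O:1].[C-:10]#[O+:2]`

`Fc1ccc([C:6]2=[C:8](F)[C:3](=[O:7])[C:10](=[O:2])[O:1]2)cc1>>[O+:2]#[C-:10].Fc1ccc([C:6](=[O:1])[C:8](F)=[C:3]=[O:7])cc1`

The two reactions drawn here belong to one class: read from left to right, each is a loss of carbon monoxide from a furan-2,3-dione to an alpha-oxoketene.

Same in both, the trimethylsiloxy member and the 4-fluorophenyl member: a five-membered ring of four carbons and one oxygen, with two neighbouring carbonyl groups and one ring double bond. Going round it by label: O1 is bonded to C10, which carries O2; C10 is bonded to C3, which carries O7; C3 is bonded to C8, which bears a fluorine; C8 is double-bonded to C6; and C6 closes the ring back to O1.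

Two bonds break, O1-C10 and C10-C3, and no new bond forms. C10 leaves with O2 as carbon monoxide, and C10-O2 rises to a triple bond. What is left of the ring is an open chain: O1-C6 rises to a double bond, C8-C6 drops to a single bond and C3-C8 rises to a double bond, which makes C8, C3 and O7 the ketene end.

The one changed group is the one on C6. In the trimethylsiloxy member, C6 carries an oxygen bonded to a silicon with three methyl groups. In the 4-fluorophenyl member, C6 is bonded directly to a benzene ring with a fluorine at its para position. C6 is an end of neither breaking bond; it is next to O1, an end of O1-C10.

Carbon monoxide is one product in both. The other has C6 as a carbonyl carbon: an ester carbonyl for the trimethylsiloxy member, an aryl ketone for the 4-fluorophenyl member.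

Both members' barriers are counted from the reactant at its lowest located minimum; all barriers here are electronic energies in the gas phase; no lower barrier is named where the two lie within 1.0 kcal/mol; the geometries come from B3LYP-D3(BJ)/def2-SVP for both levels.

For the trimethylsiloxy member the barrier at M06-2X/def2-TZVP is 23.2 kcal/mol, for the 4-fluorophenyl member it is 35.0 kcal/mol: the trimethylsiloxy member has the lower barrier, by 11.8 kcal/mol.

The trimethylsiloxy member's barrier stands at 22.1 kcal/mol and the 4-fluorophenyl member's at 33.2 kcal/mol at ωB97M-V/def2-TZVP; the trimethylsiloxy member's is the lower by 11.1 kcal/mol.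

The change from M06-2X/def2-TZVP to ωB97M-V/def2-TZVP moves the trimethylsiloxy member's barrier by -1.1 kcal/mol and the 4-fluorophenyl member's by -1.8 kcal/mol; the gap, the 4-fluorophenyl member's barrier less the trimethylsiloxy member's, goes from +11.8 kcal/mol to +11.1 kcal/mol: a move of 0.7 kcal/mol.

Across 365 counted pairs of 258 reactions in this class, the same change of level moves a barrier by 1.2 kcal/mol in the median and a pair's gap by 0.2 kcal/mol, sizes without sign; eight of ten gaps move by 0.6 kcal/mol or less; among the 208 pairs with a called gap at M06-2X/def2-TZVP the order is the same at ωB97M-V/def2-TZVP for 196, the other way round for none and too close to call for 12; this pair is among those counted.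

When a further pair of the class is taken up, the estimate of the gap at ωB97M-V/def2-TZVP is the gap at M06-2X/def2-TZVP, to within 0.6 kcal/mol in eight cases of ten; the barriers themselves move at least twice as far: 1.2 kcal/mol in the median against 0.2 kcal/mol; the 0.6 kcal/mol comes from the spread of the gaps' moves and says nothing of the error of either level.

The gap of this pair moves by 0.7 kcal/mol, which lies beyond the 0.6 kcal/mol that covers eight cases of ten; the trimethylsiloxy member has the lower barrier at M06-2X/def2-TZVP and at ωB97M-V/def2-TZVP alike: the order holds.

How often such an estimate holds was counted on some computed cases of the class; for further cases it may hold less often.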